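I begin with the drawn step, `C/[C:3]([CH3:2])=[C:4](\c1ccncc1)[CH:5]=[O:1]>>C[C:3](=[CH2:2])/[C:4](c1ccncc1)=[CH:5]\[OH:1]`: H2-O1 has to form and H2-C2 has to break. That makes one bond formed and one bond broken, and both involve the same hydrogen, H2. Now I read the skeleton. C3 carries two methyl groups, and C2 is the carbon of the one that gives up H2. C3 is double-bonded to C4. C4 carries the pyridine ring and C5. C5 is the aldehyde carbon, double-bonded to O1. As drawn, from left to right, this step is a [1,5] sigmatropic shift of hydrogen from a methyl group, cis to the carbonyl group, to the oxygen of an enone or enal, giving a dienol.

The drawn product tells me what the skeleton must do in the same step. C2-C3 rises to a double bond. C3-C4 drops to a single bond. C4-C5 rises to a double bond. C5-O1 drops to a single bond. C2 ends as a methylene end, and O1 ends as a hydroxyl oxygen holding the former H2. The pyridine ring takes no part in these drawn changes, and neither does the second methyl group on C3.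

One saddle point connects these two structures. The saddle point and the minima on both sides were optimised at B3LYP-D3(BJ)/def2-SVP in the gas phase. Every other level here is a single point on those geometries. How high is this saddle point above the reactant? How far does that number shift when I change the level and keep the structures? What is the reaction energy at each level? Unless something else is named, an energy here is an electronic energy at B3LYP-D3(BJ)/def2-SVP in the gas phase, and a barrier is counted from the reactant at its lowest located minimum.

I take the shifts ahead of the barriers. I start with the dispersion term alone. At B3LYP-D3(BJ)/def2-SVP, in electronic energy, the D3(BJ) dispersion term moves the barrier, counted from the reactant at its lowest located minimum, by 0.2 kcal/mol, which counts as about the same. Now I try a different basis set and keep everything else. Going from B3LYP-D3(BJ)/def2-SVP to B3LYP-D3(BJ)/6-31G(d)//B3LYP-D3(BJ)/def2-SVP, in electronic energy in the gas phase, raises the barrier, counted from the reactant at its lowest located minimum, by 3.7 kcal/mol. Then I change to a different functional and a different basis set at once. Going from B3LYP-D3(BJ)/def2-SVP to ωB97X-D/def2-TZVP//B3LYP-D3(BJ)/def2-SVP, in electronic energy in the gas phase, raises the barrier, counted from the reactant at its lowest located minimum, by 3.2 kcal/mol.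

With the shifts in hand, I turn to the barriers themselves, in the same order of levels. One set of structures, the saddle point and the minima on both sides as optimised at B3LYP-D3(BJ)/def2-SVP, gives a barrier in electronic energy above the reactant at its lowest located minimum in the gas phase of 25.0 kcal/mol at B3LYP-D3(BJ)/def2-SVP, 25.2 kcal/mol at B3LYP/def2-SVP, 28.7 kcal/mol at B3LYP-D3(BJ)/6-31G(d) and 28.2 kcal/mol at ωB97X-D/def2-TZVP.

Now I compare the two ends of the step, level by level, in that order again. I start from the geometry's own level, where the calculation has a 7.5 kcal/mol reaction energy in electronic energy between the reactant and the product, each at its lowest located minimum at B3LYP-D3(BJ)/def2-SVP in the gas phase. Next comes a 7.8 kcal/mol reaction energy in electronic energy between the reactant and the product, each at its lowest located minimum at B3LYP/def2-SVP//B3LYP-D3(BJ)/def2-SVP in the gas phase. Then I have an 11.2 kcal/mol reaction energy in electronic energy between the reactant and the product, each at its lowest located minimum at B3LYP-D3(BJ)/6-31G(d)//B3LYP-D3(BJ)/def2-SVP in the gas phase. The remaining level gives a 6.9 kcal/mol reaction energy in electronic energy between the reactant and the product, each at its lowest located minimum at ωB97X-D/def2-TZVP//B3LYP-D3(BJ)/def2-SVP in the gas phase.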